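At the reactant end of the path stand two molecules, with every bond still as drawn on the left of this reaction: `[CH3:3][OH:4].c1cc(C[CH:7]=[O:1])ccn1>>[CH2:3]=[O:4].c1cc(C[CH2:7][OH:1])ccn1`. The step drawn here, read from left to right, is an uncatalysed transfer of two hydrogens from an alcohol to a carbonyl group.

The alcohol `[CH3:3][OH:4]` has a single carbon, C3, which bears O4 and, among its hydrogens, the named H3; H4 is bonded to O4. The second molecule, `[O:1]=[CH:7]Cc1ccncc1`, has a six-membered ring with one ring nitrogen. Across the ring from that nitrogen stands a methylene group, and this methylene group leads to the carbonyl carbon C7, which is doubly bonded to O1.

Reading the two sides of the arrow against each other tells which bonds must change. H3 leaves C3 for C7, and H4 leaves O4 for O1. Two bonds form, H3-C7 and H4-O1, and two break, H3-C3 and O4-H4. In the drawn structures C3-O4 rises to a double bond, which gives `C=O`, and C7-O1 drops to a single bond, which gives `[OH:1][CH2:7]Cc1ccncc1`, where C7 and O1 hold the transferred hydrogens. The ring and the methylene group are drawn alike on both sides.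

Two things remain open from the drawing alone: the height of the barrier and the place of the transition state on the path. In what comes next, energies are given in electronic energy at B3LYP-D3(BJ)/def2-SVP in the gas phase, unless something else is named, and a barrier is counted from the complex of the two partners. For the bonds, the bond orders are of Wiberg's kind, in the IAO basis and the charges are IAO charges.

For H3 and H4, the atoms that change partners, 3% into the stretch of the path in which the bonds change, the electronic energy at B3LYP-D3(BJ)/def2-SVP in the gas phase stands at 14.6 kcal/mol above the complex of the two partners; H3-C7 is 1.88 Å long (bond order 0.06), H4-O1 is 1.61 Å long (0.11), H3-C3 is 1.11 Å long (0.89), O4-H4 is 0.98 Å long (0.76).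

How high is the barrier that H3 and H4 have to cross? The calculation gives a barrier of 34.0 kcal/mol in electronic energy above the complex of the two partners at B3LYP-D3(BJ)/def2-SVP in the gas phase. Beside it stands a barrier of 37.9 kcal/mol in electronic energy above the complex of the two partners at ωB97M-V/def2-TZVP//B3LYP-D3(BJ)/def2-SVP in the gas phase.

Where on the path does the transition state for these shifts of H3 and H4 lie? The transition state lies at 47% of the stretch of the path in which the bonds change. Judged by how far the bond changes have come, the transition state is central. Of the route as a whole, the path runs in one stage.

Turning to C3 and O4, the atoms that give up H3 and H4, 98% into the stretch of the path in which the bonds change, the electronic energy at B3LYP-D3(BJ)/def2-SVP in the gas phase stands at 16.3 kcal/mol above the complex of the two partners; H3-C7 is 1.11 Å long (bond order 0.88), H4-O1 is 0.98 Å long (0.78), H3-C3 is 1.93 Å long (0.06), O4-H4 is 1.70 Å long (0.09). The point at 98% of that stretch is not the path's end: its energy stands 7.3 kcal/mol above the minimum at the product end of the path. The step carries a 9.0 kcal/mol reaction energy in electronic energy between the minima at the two ends of the path at B3LYP-D3(BJ)/def2-SVP in the gas phase.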